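Start at the reactant end of the path, with every bond still as drawn on the left: `C[C@@H:2]1[O:7][CH:4]=[C:6]1c1ccoc1>>C/[CH:2]=[C:6](/c1ccoc1)[CH:4]=[O:7]`. As drawn, from left to right, this step is a four-electron ring opening of a 2H-oxete. The left-hand molecule, `C[C@@H:2]1[O:7][CH:4]=[C:6]1c1ccoc1`, is built on a four-membered ring of three carbons and one oxygen. Going round that ring by the labels, C2 is joined to O7, O7 to C4, C4 to C6, and C6 back to C2. The one double bond of the ring joins C4 and C6, and O7 is held by single bonds to C2 and C4.

Now the groups on those atoms. C2 is the saturated ring carbon: it carries a methyl group and one hydrogen, and it is a stereocentre as drawn. C4 carries one hydrogen and sits next to O7. C6 carries no hydrogen; its bond out of the ring goes to a furan, joined through a furan carbon that has no bond to the furan oxygen. The furan is a five-membered ring with an oxygen of its own, and that oxygen bears no label: O7 is the oxygen that reacts.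

The right-hand molecule, `C/[CH:2]=[C:6](\[CH:4]=[O:7])c1ccoc1`, has lost the four-membered ring. It is an open chain that runs from the methyl carbon through C2 and C6 to C4, and ends at O7 as an aldehyde group.

Four bonds change on the way there. O7-C2 breaks, and it is the one bond lost. O7-C4 rises to a double bond; C4 and O7 are then the aldehyde group. C6-C2 rises to a double bond. C4-C6 drops to a single bond. Between the labelled atoms nothing new is joined: each bonded pair in the product was already a bonded pair in the reactant.

The groups all stay where they were. C2 keeps its methyl group and its hydrogen, and is now a carbon of the double bond. C6 keeps the furan and now carries the aldehyde group beside it. C4 keeps its one hydrogen.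

Counted from the minimum at the reactant end of the path, the energies are electronic, at B3LYP-D3(BJ)/def2-SVP in the gas phase; how far a bond has come is measured by the share made of its change in Wiberg bond order from end to end of the path. The barrier comes to 28.6 kcal/mol, the reaction energy to -23.4 kcal/mol. The saddle point in numbers: O7-C2 2.04 Å (bond order 0.48). The 209 steps of its class, computed alike, have a median of 48% for how far the breaking bond has come at the saddle point, and eight of ten lie between 45% and 57%; here it is 51%: this step lies inside that span. Up to a reaction energy of -27.6 kcal/mol, their median, these steps make up the more downhill half, with saddle points at a median of 48%; the other half at 50%: 2 points apart, the more downhill half the less far along, but step by step the tie is weak (a correlation of +0.23 between reaction energy and progress; under +0.50): in this class the two halves do not part clearly; this step is of the less downhill half. Its class beside two others computed alike, in the order of their median reaction energies; each gives that median and the median of how far the bonds have come at the saddle points: a 1,3-dipolar cycloaddition of a diazo compound to an alkyne, 233 steps: -44.0 kcal/mol, 27%; this step's class, 209 steps: -27.6 kcal/mol, 48%; a loss of dihydrogen from a five-membered ring (a 1,4-elimination across the ring), 128 steps: +10.1 kcal/mol, 47%. On a next step of this step's class allow for 9 points to either side of the class's median: eight of ten or more of its steps lie within that.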